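In the ketene `O=[C:7]=[CH:2]F`, C2 carries a fluorine and a hydrogen and is doubly bonded to C7, which carries the ketene oxygen. In the aldehyde `CC(C)[CH:3]=[O:4]`, C3 carries an isopropyl group and a hydrogen and is doubly bonded to O4. C2-C3 forms and C7-O4 forms, while C2-C7 drops to a single bond and C3-O4 drops to a single bond. The product `CC(C)[C@@H]1OC(=O)[C@@H]1F` contains a four-membered ring.

From these structures one would expect O4 to attack the electrophilic C7 ahead of the closure of C2-C3. The forecaster reasoned that the fluorine on C2 would make C7 still more electrophilic. It thought that the isopropyl group on C3 would give about as much help as its branching would cost. The forecaster expected the uncatalysed step to keep a barrier well above those of Lewis-acid-mediated cases. For the reaction energy, the forecaster reasoned that the two pi bonds that react would be traded for two new single bonds at a gain. It expected the four-membered ring to take back part of that gain. The forecaster concluded that the reaction would release energy, but not dramatically.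

The level is ωB97M-V/def2-TZVP//B3LYP-D3(BJ)/def2-SVP in the gas phase and the energies are given in electronic energy, unless something else is named; a barrier is counted from the separated molecules. The calculation places the saddle point at an 18.4 kcal/mol barrier in electronic energy above the separated molecules at ωB97M-V/def2-TZVP//B3LYP-D3(BJ)/def2-SVP in the gas phase. The blind forecast of 28.0 kcal/mol for the barrier in electronic energy above the separated molecules at ωB97M-V/def2-TZVP//B3LYP-D3(BJ)/def2-SVP in the gas phase came out 9.6 kcal/mol too high. The overall balance of the step is a reaction energy of -45.9 kcal/mol in electronic energy between the separate, relaxed molecules of the two sides at ωB97M-V/def2-TZVP//B3LYP-D3(BJ)/def2-SVP in the gas phase. On that balance, the blind forecast of -22.0 kcal/mol for the reaction energy in electronic energy between the separate, relaxed molecules of the two sides at ωB97M-V/def2-TZVP//B3LYP-D3(BJ)/def2-SVP in the gas phase came out 23.9 kcal/mol too high.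

The same saddle point can be quoted in other kinds of energy. The first correction leads to a 20.5 kcal/mol barrier in electronic energy with zero-point energy above the separated molecules at ωB97M-V/def2-TZVP//B3LYP-D3(BJ)/def2-SVP in the gas phase. Next in the sequence stands a 19.4 kcal/mol barrier in enthalpy above the separated molecules at ωB97M-V/def2-TZVP//B3LYP-D3(BJ)/def2-SVP in the gas phase. The free energy of activation is the free energy of the saddle point minus that of the separated reactants, at a chosen temperature and standard state. The harmonic treatment gives a 33.6 kcal/mol barrier in free energy (harmonic, 1 atm) above the separated molecules at ωB97M-V/def2-TZVP//B3LYP-D3(BJ)/def2-SVP in the gas phase. A second treatment of the low modes gives a 33.8 kcal/mol barrier in free energy (low modes after Grimme, 1 atm) above the separated molecules at ωB97M-V/def2-TZVP//B3LYP-D3(BJ)/def2-SVP in the gas phase. A change of standard state brings a 31.7 kcal/mol barrier in free energy (harmonic, 1 M) above the separated molecules at ωB97M-V/def2-TZVP//B3LYP-D3(BJ)/def2-SVP in the gas phase and a 31.9 kcal/mol barrier in free energy (low modes after Grimme, 1 M) above the separated molecules at ωB97M-V/def2-TZVP//B3LYP-D3(BJ)/def2-SVP in the gas phase. Going from electronic energy to free energy (low modes after Grimme, 1 M) at B3LYP-D3(BJ)/def2-SVP in the gas phase raises the barrier, counted from the separated molecules, by 13.5 kcal/mol.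

The geometries can also stay fixed while the method changes: the barrier in electronic energy above the separated molecules in the gas phase, always with the saddle point and the minima on both sides as optimised at B3LYP-D3(BJ)/def2-SVP, comes to 12.6 kcal/mol at B3LYP-D3(BJ)/def2-SVP, 17.0 kcal/mol at B3LYP-D3(BJ)/def2-TZVP, 13.1 kcal/mol at PBE0-D3(BJ)/def2-TZVP and 18.4 kcal/mol at ωB97M-V/def2-TZVP. Set against the geometry's own level, in electronic energy in the gas phase, the change from B3LYP-D3(BJ)/def2-SVP to B3LYP-D3(BJ)/def2-TZVP//B3LYP-D3(BJ)/def2-SVP raises the barrier, counted from the separated molecules, by 4.4 kcal/mol. For the other functional, in electronic energy in the gas phase, the change from B3LYP-D3(BJ)/def2-SVP to PBE0-D3(BJ)/def2-TZVP//B3LYP-D3(BJ)/def2-SVP moves the barrier, counted from the separated molecules, by 0.5 kcal/mol, which counts as about the same.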